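What changes, atom by atom, when this boron compound meets this aldehyde?

Start with what sits on the reacting atoms in the step as drawn: `CO[B:6](OC)[CH2:5]/[CH:7]=[CH:1]/C.C[CH:3]=[O:2]>>CO[B:6](OC)[O:2][C@@H:3](C)[C@H:1](C)[CH:7]=[CH2:5]`. As drawn, from left to right, this step is an allylboration of an aldehyde.

Two molecules stand on the left. The first is an allyl boron compound with two methoxy groups on its boron, B6. Its three-carbon chain runs C5, C7, C1: B6 is attached at C5, and a methyl group sits on C1. The double bond of that chain, between C7 and C1, is drawn trans. The second molecule is acetaldehyde, with a methyl group and a hydrogen on its carbonyl carbon C3 and with O2 as its carbonyl oxygen.

One molecule stands on the right, a borate ester. Two bonds are new on this side. C1-C3 forms, joining the two fragments through carbon, and B6-O2 forms, joining them through boron and oxygen. One bond is gone: C5-B6 breaks. Three more bonds are drawn differently: C1-C7 drops to a single bond, C7-C5 rises to a double bond, and O2-C3 drops to a single bond. C5 is now the methylene end of a vinyl group on C1. C1 and C3 are neighbouring stereocentres, each with its configuration drawn.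

A reaction energy here is the product side's energy less the reactant side's, taken between the separate, relaxed molecules of the two sides; the level is B3LYP-D3(BJ)/def2-SVP in the gas phase, for geometries and harmonic frequencies too; throughout this class two molecules become one. This step's reaction energy is -43.4 kcal/mol in electronic energy and -39.3 kcal/mol with zero-point energy: a correction of +4.1 kcal/mol. The correction is a change in zero-point energy, the energy that every vibration keeps even at absolute zero: two molecules end as one, so free motion has turned into further vibrations, and the product side holds more zero-point energy. Across all classes, over 22,029 computed steps in which two molecules become one (none larger than 28 non-hydrogen atoms), the median correction is +4.5 kcal/mol, four in five from +3.4 kcal/mol to +5.6 kcal/mol; for a similar step of a class not counted here: add 4.5 kcal/mol to its electronic reaction energy; margin 1.1 kcal/mol. That count is mostly of cycloadditions, though, and a whole class of any kind can lie outside its margin. In this class by itself 98 steps are counted: a median correction of +4.0 kcal/mol, with four in five from +3.3 kcal/mol to +4.6 kcal/mol; the step told here stands inside that range. The reaction energy with zero-point energy of a further step of this class is estimated by its electronic reaction energy plus 4.0 kcal/mol, the margin being 0.7 kcal/mol, that range's farthest reach from its median; both margins are on the correction between the two kinds of energy, neither on the level's own error. For this step the coarser estimate is -38.9 kcal/mol, the computed value -39.3 kcal/mol: 0.4 kcal/mol away, inside the coarser rule's margin of 1.1 kcal/mol. With the class's median instead, -43.4 kcal/mol plus 4.0 kcal/mol makes -39.4 kcal/mol, 0.1 kcal/mol away from the computed -39.3 kcal/mol, inside the class's margin of 0.7 kcal/mol; of the two the class's rule lands nearer.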